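On the reacting atoms of `[F:2][C:5][F:8].CC(C)CC(C)(C)[C:6]#[CH:4]>>CC(C)CC(C)(C)[C:6]1=[CH:4][C:5]1([F:2])[F:8]` stand two fluorines, F2 and F8, at C5, a hydrogen at C4, and at C6 a carbon that bears two methyl groups. The step drawn here, read from left to right, is an addition of a singlet carbene to an alkyne (a cyclopropene forms). The carbene `[F:2][C:5][F:8]` is difluorocarbene, its C5 drawn with two bonds and no formal charge. The alkyne `CC(C)CC(C)(C)[C:6]#[CH:4]` has its triple bond between C4 and C6 at the end of the chain, with C4 as the terminal carbon. The carbon on C6 carries, beside its two methyl groups, a methylene group, and this methylene leads on to a carbon with one hydrogen and two methyl groups of its own. Two bonds form, C5-C4 and C5-C6, each from the carbene carbon to one alkyne carbon. C4-C6, a triple bond in the alkyne, is a double bond in the product `CC(C)CC(C)(C)[C:6]1=[CH:4][C:5]1([F:2])[F:8]`. C5 is drawn there with four bonds, to C4, C6, F2 and F8. The ring of the product has three members. The structures are the gas-phase ones throughout, and a solvent model is laid on them in single-point calculations; every barrier here is an electronic energy at B3LYP-D3(BJ)/def2-SVP; the zero of every barrier is the separated molecules. For this step a barrier of 3.6 kcal/mol in the gas phase stands beside one of 4.5 kcal/mol in a conductor-like polarizable continuum model of toluene; the shift with the change of medium is +0.9 kcal/mol. With 112 steps of this class counted, the shift of the barrier has +0.8 kcal/mol as its median and +0.5 kcal/mol to +1.0 kcal/mol as the span of eight in ten; this step, itself counted, lies within that span. Where a further step of this class comes in, add 0.8 kcal/mol to its barrier in the gas phase to estimate the one in the conductor-like model of toluene, the margin being 0.3 kcal/mol, the span's greatest distance from the median; the margin is as wide as the shift scatters in the class and says nothing of a model's accuracy. With this step's own numbers the rule reads 3.6 kcal/mol plus 0.8 kcal/mol, or 4.4 kcal/mol; computed in the conductor-like model of toluene, the barrier is 4.5 kcal/mol, so that 0.1 kcal/mol lies between the two, inside the margin; without the 0.8 kcal/mol of the rule the gap is 0.9 kcal/mol. On the same geometries the more reliable ωB97M-V/def2-TZVP gives this step a gas-phase barrier of 10.7 kcal/mol.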